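Student: Which bonds change between the two sides of this step, and what stands at its reacting atoms?

Tutor: Start with the groups on and next to the reacting atoms, in the step as drawn: `CC(=O)[CH:9]=[N+:8]=[N-:7].CC(=O)N[C:1](C)=[CH2:4]>>CC(=O)N[C@:1]1(C)[N:7]=[N:8][C@H:9](C(C)=O)[CH2:4]1`. As drawn, from left to right, this step is a 1,3-dipolar cycloaddition of a diazo compound to an alkene. The diazo compound is the left-hand molecule: C9 bears one hydrogen and an acetyl group and is bonded to N8, which has the formal positive charge, and N8 is bonded to N7, which has the formal negative charge. The alkene is the right-hand molecule: C1 bears a methyl group and the nitrogen of an acetamide group, and C4 is a methylene end joined to C1 by the double bond. The product is a single molecule with a ring of five atoms, made up of C1, N7, N8, C9 and C4, and it carries no formal charges. Two bonds form: C9-C4 and N7-C1. C4-C1 drops to a single bond, and C9-N8 drops to a single bond. No bond between two atoms is broken outright. In the product, C1 and C9 are both drawn as stereocentres with a defined configuration.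

All energies are electronic energies in the gas phase; reaction energies are differences between the separate, relaxed molecules of the two sides; both levels are run on one set of geometries, from B3LYP-D3(BJ)/def2-SVP. The reaction energy of this step is -30.8 kcal/mol at M06-2X/def2-TZVP, -35.9 kcal/mol at ωB97M-V/def2-TZVP; that is a shift of -5.1 kcal/mol. Over 719 counted steps of this class, the shift has its median at -4.3 kcal/mol; -4.9 kcal/mol to -3.6 kcal/mol holds eight of ten; this step, one of those counted, lies under that span. As to a further step of the class, take 4.3 kcal/mol off the value at M06-2X/def2-TZVP, and the result estimates its reaction energy at ωB97M-V/def2-TZVP, with a margin of 0.7 kcal/mol, that span's farthest reach from its median; it is the shift's spread that the margin measures: how near either level comes to the true value is another matter. For this step the rule yields -30.8 kcal/mol less 4.3 kcal/mol, that is -35.1 kcal/mol; the calculation at ωB97M-V/def2-TZVP has -35.9 kcal/mol; the difference, 0.8 kcal/mol, is outside the margin.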